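`c1ccc([CH:8]=[N+:4]=[N-:1])cc1.FC(F)(F)[C:7]#[CH:6]>>FC(F)(F)[C:7]1=[CH:6][N:1]=[N:4][C@@H:8]1c1ccccc1`

`CC[CH:8]=[N+:4]=[N-:1].FC(F)(F)[C:7]#[CH:6]>>CC[C@H:8]1[N:4]=[N:1][CH:6]=[C:7]1C(F)(F)F`

Each of the two reactions drawn here, read from left to right, is a 1,3-dipolar cycloaddition of a diazo compound to an alkyne.

The alkyne is the same in the phenyl member and the ethyl member: a terminal alkyne in which C6 carries a hydrogen and C7 carries the trifluoromethyl group. Each diazo compound is built on the same chain of three atoms, C8, N4 and N1, with a formal positive charge on N4 and a formal negative charge on N1; C8 carries one hydrogen. Two bonds form in both reactions, C8-C7 and N1-C6. They join the carbon end of the diazo chain to the alkyne carbon that bears the trifluoromethyl group, and the terminal nitrogen to the alkyne carbon that bears hydrogen. No bond breaks in the drawing. C8-N4, a double bond in the diazo compound, drops to a single bond, and C7-C6, a triple bond in the alkyne, is drawn as a double bond in the product.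

The one group that is changed is the substituent on C8, an atom that gains a bond. In the phenyl member a ring carbon of the phenyl group is bonded to C8; in the ethyl member it is the methylene carbon of the ethyl group. Each product is a five-membered ring of C8, N4, N1, C6 and C7, with double bonds between N4 and N1 and between C6 and C7. The trifluoromethyl group remains on C7, and C8, the one saturated ring atom, is a stereocentre bearing the changed group and one hydrogen.

At 1.0 kcal/mol or less a gap counts as too close to call; the two barriers have the same kind of zero: the separated molecules; the numbers compared are electronic energies at B3LYP-D3(BJ)/def2-SVP; one set of geometries, from the gas phase, serves both media.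

In the gas phase, the phenyl member has a barrier of 6.4 kcal/mol and the ethyl member one of 2.6 kcal/mol, a gap of 3.8 kcal/mol with the ethyl member as the lower.

In a conductor-like polarizable continuum model of acetonitrile the calculation gives 7.6 kcal/mol for the phenyl member and 4.0 kcal/mol for the ethyl member; between the two lies a gap of 3.6 kcal/mol, the ethyl member being the lower.

The phenyl member's barrier moves by +1.2 kcal/mol from the gas phase to the conductor-like model of acetonitrile, the ethyl member's by +1.4 kcal/mol; taken as the ethyl member's barrier less the phenyl member's, the gap is -3.8 kcal/mol in the gas phase and -3.6 kcal/mol in the conductor-like model of acetonitrile, a move of 0.2 kcal/mol.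

Over 326 counted pairs, made of 312 reactions of this class, barriers move by 1.5 kcal/mol in the median, gaps by 0.6 kcal/mol, each taken without its sign; in eight of ten pairs the gap moves by 1.4 kcal/mol at most; counted over the 225 pairs whose gap is called in the gas phase: the same order in the conductor-like model of acetonitrile in 203, the other order in 1, too close to call in 21; this pair is among those counted.

When a further pair of the class is taken up, the gap in the conductor-like model of acetonitrile is usually found within 1.4 kcal/mol of the gap in the gas phase; a single barrier is another matter: its median move, 1.5 kcal/mol, is at least twice the gap's, 0.6 kcal/mol; these numbers leave aside how near the continuum model comes to the truth.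

For this pair the gap's move is 0.2 kcal/mol: within the 1.4 kcal/mol that covers eight cases of ten; and the order stands: the lower barrier is the ethyl member's in the gas phase and in the conductor-like model of acetonitrile.

How often such an estimate holds was counted on some computed cases of the class; for further cases it may hold less often.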